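`C1COC([C:4]#[C:8][CH2:9][S:1][CH:3]=[CH2:7])O1`

Trust nothing uncounted: the bonds change in a ring of six atoms, taken in turn S1, C9, C8, C4, C7 and C3. The step as drawn is `C1COC([C:4]#[C:8][CH2:9][S:1][CH:3]=[CH2:7])O1>>C1COC([C:4]([CH2:7][CH:3]=[S:1])=[C:8]=[CH2:9])O1`. The step drawn here, read from left to right, is a propargyl Claisen-type [3,3]-sigmatropic rearrangement to an allene.

Read the left side atom by atom. C4 and C8 share a triple bond, and C4 also carries a five-membered ring with two oxygens. None of that ring's atoms is among the six just named. C8 is joined to the methylene carbon C9, C9 to the sulfur S1, S1 to C3, and C3 by a double bond to the terminal carbon C7.

Now the right side. C7-C4 is the new bond, and S1-C9 breaks. Around the ring, C3-S1 rises to a double bond, C7-C3 drops to a single bond and C9-C8 rises to a double bond. C8-C4, a triple bond on the left, is a double bond on the right. So C8 stands between two double bonds, to C4 and to C9, and C9 ends the chain as a methylene.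

A drawing carries no energy and no distance, so the rest has to come from the calculation. The level is B3LYP-D3(BJ)/def2-SVP in the gas phase, the energies are given in electronic energy and a barrier is counted from the minimum at the reactant end of the path, unless something else is named. The bond orders are of Wiberg's kind, in the IAO basis and the charges are IAO charges.

Take C7 and C4, unbonded on the left, and S1 and C9, bonded there: how far apart do these pairs stand on the climb? 26% into the stretch of the path in which the bonds change, the electronic energy at B3LYP-D3(BJ)/def2-SVP in the gas phase stands at 14.4 kcal/mol above the minimum at the reactant end of the path; C7-C4 is 2.43 Å long (bond order 0.11), S1-C9 is 2.02 Å long (0.79).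

Where does the transition state lie in this stretch? The transition state comes at 46% of the stretch of the path in which the bonds change. Does that per cent also say how far the bonds in the ring have come? Judged by how far the bond changes have come at the transition state, 43% on average (under 40% early, over 60% late), the transition state is central; the per cent of the stretch says where it lies on the way, which is another measure. The path has a single stage.

And how high is the saddle point? The calculation finds a barrier of 19.9 kcal/mol above the minimum at the reactant end of the path, in electronic energy at B3LYP-D3(BJ)/def2-SVP in the gas phase. Beside it stands a barrier of 25.9 kcal/mol above the minimum at the reactant end of the path, in electronic energy at ωB97M-V/def2-TZVP//B3LYP-D3(BJ)/def2-SVP in the gas phase.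

Past the saddle point, what has become of C7-C4 and S1-C9? 74% into the stretch of the path in which the bonds change, the electronic energy at B3LYP-D3(BJ)/def2-SVP in the gas phase stands at 6.3 kcal/mol above the minimum at the reactant end of the path; C7-C4 is 1.63 Å long (bond order 0.86), S1-C9 is 2.54 Å long (0.15). At 74% of that stretch the path is not yet at its end: the energy there lies 16.6 kcal/mol above the minimum at the product end of the path. The step as a whole has a -10.3 kcal/mol reaction energy between the minima at the two ends of the path, in electronic energy at B3LYP-D3(BJ)/def2-SVP in the gas phase.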